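The forecaster could see the structures and nothing of the calculation: no energy, no length, no charge. The step as drawn is `COc1ccc([C:7]#[N+:5][O-:8])cc1.C[C:2]#[CH:1]>>COc1ccc(-[c:7]2[n:5][o:8][cH:1][c:2]2C)cc1`. As drawn, from left to right, this step is a 1,3-dipolar cycloaddition of a nitrile oxide to an alkyne. Partner A is `COc1ccc([C:7]#[N+:5][O-:8])cc1`, which bears N5, C7 and O8, and partner B is `[CH:1]#[C:2]C`, which bears C1 and C2. On partner A, C7 carries a benzene ring with a methoxy group on its opposite side; on partner B, C2 carries the methyl group and C1 a hydrogen. Two bonds form, C7-C2 and O8-C1. The product holds a five-membered ring of C7, N5, O8, C1 and C2.

From these structures the forecaster expected a barrier of the ordinary kind for a nitrile oxide meeting an unactivated alkyne. The forecaster reasoned that the methoxyphenyl group would raise the highest occupied orbital of the dipole only slightly. Partner B would be a donor as well, and neither partner should strongly activate the other. The forecaster argued that a terminal alkyne should need more distortion than an alkene. For the lengths, the forecaster assumed that carbon-carbon interactions would be the stronger and that the nitrile oxide carbon would be the more electrophilic end. It expected C7-C2 to be the shorter of the two forming bonds at the saddle point. The forecaster reasoned that a strongly exothermic step should reach its transition state early, with both forming bonds still long.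

The calculation locates a saddle point for this step, with a single imaginary frequency of 453i cm-1. The path has a single stage. How long are the forming bonds there? For the carbon-carbon bond the optimised structure has a C7-C2 distance of 2.24 Å at the transition state, and the forecast of 2.20 Å for C7-C2 came out 0.04 Å too short, which counts as a hit. The carbon-oxygen bond stands at an O8-C1 distance of 2.25 Å. The forecast of 2.60 Å for O8-C1 came out 0.35 Å too long. For comparison, the far end of the path has a C7-C2 distance of 1.45 Å at the product end of the path and an O8-C1 distance of 1.34 Å.

How far have the bonds come in electronic terms? Here the bond orders are of Wiberg's kind, in the IAO basis and the charges are IAO charges, at B3LYP-D3(BJ)/def2-SVP. The two new contacts show a C7-C2 bond order of 0.26 at the transition state and an O8-C1 bond order of 0.23. Within the reacting atoms the saddle point also has an N5-O8 bond order of 1.40, a C7-N5 bond order of 2.08 and a C2-C1 bond order of 2.58. On average the two forming bonds stand at 21% of their change in bond order. The blind forecast that the transition state would be early holds: the transition state is early. Comparing the two new bonds with each other, C7-C2 and O8-C1 are about equally far along at the transition state. Their share of the motion along the reaction coordinate is a separate matter: C7-C2 makes up 66% of the stretching of the two forming bonds in the imaginary mode.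

The charges come next, atom by atom. Oxygen O8 goes from -0.37 e on O8 at the reactant end of the path to -0.31 e on O8 at the transition state. Across the whole saddle point the calculation assigns a net charge of -0.01 e on partner A at the transition state and a net charge of 0.01 e on partner B at the transition state. On the frontier orbitals, the gap from the HOMO of partner B to the LUMO of partner A at B3LYP-D3(BJ)/def2-SVP, 6.1 eV, is smaller than the gap from the HOMO of partner A to the LUMO of partner B at B3LYP-D3(BJ)/def2-SVP, 7.3 eV.

The energies remain, and unless something else is named, barriers are counted from the complex of the two partners and given in enthalpy, in the gas phase, at ωB97M-V/def2-TZVP//B3LYP-D3(BJ)/def2-SVP. What does it cost to bring each partner into its saddle-point geometry? The electronic distortion energy of partner A at B3LYP-D3(BJ)/def2-SVP in the gas phase, 19.0 kcal/mol, is larger than that of partner B, 7.1 kcal/mol. Set against that cost is an electronic interaction energy of -13.1 kcal/mol between the two distorted partners at the transition state at B3LYP-D3(BJ)/def2-SVP in the gas phase. Over the whole step the calculation has a -74.0 kcal/mol reaction energy at ωB97M-V/def2-TZVP//B3LYP-D3(BJ)/def2-SVP in the gas phase, in enthalpy, between the minima at the two ends of the path. For the climb itself there are two figures to report. The first is a 12.9 kcal/mol barrier at B3LYP-D3(BJ)/def2-SVP in the gas phase, in electronic energy, above the separated molecules. The second is a 19.9 kcal/mol barrier at ωB97M-V/def2-TZVP//B3LYP-D3(BJ)/def2-SVP in the gas phase, in enthalpy, above the complex of the two partners. The blind forecast of 14.5 kcal/mol for the barrier in enthalpy above the complex of the two partners at ωB97M-V/def2-TZVP//B3LYP-D3(BJ)/def2-SVP in the gas phase came out 5.4 kcal/mol too low.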